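Which bonds does the step `C[C@:4]1(c2ccccc2F)[CH2:5][C:7](=O)[O:8]1>>C[C:4](c1ccccc1F)=[CH2:5].O=[C:7]=[O:8]` change, and what stands on each side of it?

C5-C7 and C4-O8 have to break, while C5-C4 and O8-C7 each rise to a double bond.

As drawn, from left to right, this step is a loss of carbon dioxide from a beta-lactone ([2+2] cycloreversion to an alkene).

The reactant `C[C@:4]1(c2ccccc2F)[CH2:5][C:7](=O)[O:8]1` holds a four-membered ring of three carbons and one oxygen. Going round it, C4 is bonded to the methylene carbon C5, C5 to the carbonyl carbon C7, C7 to the ring oxygen O8, and O8 back to C4. C7 also carries a carbonyl oxygen outside the ring. C4 is a stereocentre as drawn, with a methyl group and a fluorophenyl group as its two substituents outside the ring; the fluorine stands on the benzene-ring carbon next to the one bonded to C4. The two bonds that break share no atom, and each of the four ring atoms is an end of one of them. The product side holds two separate molecules. The alkene `[CH2:5]=[C:4](C)c1ccccc1F` takes C4 and C5, with C5 as its methylene end, and C4 is no stereocentre there. The other molecule, `O=[C:7]=[O:8]`, is carbon dioxide, made of C7, O8 and the carbonyl oxygen, with C7 as its central carbon.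

Electronic energies in the gas phase are used throughout; reaction energies are differences between the separate, relaxed molecules of the two sides; the geometries come from B3LYP-D3(BJ)/def2-SVP and stay the same at both levels.

From B3LYP-D3(BJ)/def2-SVP to ωB97M-V/def2-TZVP this step's reaction energy goes from -6.7 kcal/mol to -5.7 kcal/mol; that is a shift of +1.0 kcal/mol.

Over 172 counted steps of this class, shifts run from +0.3 kcal/mol to +1.7 kcal/mol in eight cases of ten, with a median of +1.2 kcal/mol; this step is among those counted and lies inside that span.

With a further step of this class in hand, the class's rule gives that step's reaction energy at ωB97M-V/def2-TZVP as the one at B3LYP-D3(BJ)/def2-SVP plus 1.2 kcal/mol, usually to within 0.9 kcal/mol, as far as that span reaches from the median; the margin is on the shift between the two levels alone, not on how accurate either level is.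

Worked on this step, -6.7 kcal/mol plus 1.2 kcal/mol makes -5.5 kcal/mol; the value computed at ωB97M-V/def2-TZVP is -5.7 kcal/mol; the two values lie 0.2 kcal/mol apart, inside the margin.

How often such an estimate holds was counted on some computed cases of the class; for further cases it may hold less often.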